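In the sulfide `CCC[S:2]CCC` the sulfur S2 carries two propyl groups. In the peracid `C[C:7](=[O:9])[O:4][OH:6]` the terminal oxygen O6 is bonded to H6 and to O4, and O4 is bonded to C7. That carbon also bears the carbonyl oxygen O9 and a methyl group. The reaction as drawn is `CCC[S:2]CCC.C[C:7](=[O:9])[O:4][OH:6]>>CCC[S:2](CCC)=[O:6].C[C:7]([OH:9])=[O:4]`. The step drawn here, read from left to right, is an oxidation of a sulfide or thiophene at sulfur by a peracid. The barrier is computed for the neutral sulfide and the neutral peracid in the gas phase, so it gives no rate, and this step alone does not show how a sulfide compares with its sulfoxide. On the right of the arrow O6 is bonded to S2 and the former H6 is bonded to O9, so S2-O6 and H6-O9 form, while O6-H6 and O6-O4 break.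

The forecaster reasoned that S2 would act as a soft nucleophile and attack O6. It pictured a weak oxygen-oxygen bond breaking in the same event. The forecaster reasoned that a cyclic arrangement would let H6 pass to O9 in the same transition state, so the path should run in one stage. The forecaster expected S2-O6 to change before O6-H6 because it thought the attack on O6 the electronically demanding part. The forecaster judged the sulfide a good nucleophile and the peracid oxygen strongly electrophilic, so the transition state should come early. It reasoned that the same features should fix the height of the barrier above the preformed complex.

The setting, unless another is named: electronic energy, B3LYP-D3(BJ)/def2-SVP, the gas phase, with a barrier measured from the complex of the two partners. By bond order is meant the Wiberg bond order in the IAO basis. Look at S2-O6 and O6-O4 on the climb. 24% into the stretch of the path in which the bonds change, the electronic energy at B3LYP-D3(BJ)/def2-SVP in the gas phase stands at 10.7 kcal/mol above the complex of the two partners; S2-O6 is 2.29 Å long (bond order 0.30), H6-O9 is 1.72 Å long (0.11), O6-H6 is 0.99 Å long (0.74), O6-O4 is 1.70 Å long (0.66).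

Where does the transition state lie? The transition state lies at 36% of the stretch of the path in which the bonds change. The blind forecast that the transition state would be early holds: judged by how far the bond changes have come at the transition state, 25% on average (under 40% early, over 60% late), the transition state is early; the per cent of the stretch says where it lies on the way, which is another measure. The climb to this saddle point comes out as a barrier that comes to 19.2 kcal/mol in electronic energy above the complex of the two partners at ωB97M-V/def2-TZVP//B3LYP-D3(BJ)/def2-SVP in the gas phase. On the path itself the calculation gives a barrier that comes to 11.5 kcal/mol in electronic energy above the complex of the two partners at B3LYP-D3(BJ)/def2-SVP in the gas phase. The blind forecast of 15.0 kcal/mol for the barrier in electronic energy above the complex of the two partners at B3LYP-D3(BJ)/def2-SVP in the gas phase proved 3.5 kcal/mol too high.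

Do the bonds change in one movement or one after the other? The blind forecast that the path would run in one stage holds: along the path the bonds change in one stage. Now the sequence of the bonds at O6. S2-O6 reaches half of its change at 49% of the stretch of the path in which the bonds change, and O6-H6 reaches half of its change at 90% of that stretch. The blind forecast that S2-O6 would change before O6-H6 along the path holds: along the path O6-H6 lags behind S2-O6. For the two bonds at H6, along the path H6-O9 and O6-H6 change together.

Then O6-O4, H6-O9 and O6-H6 are the bonds to watch. 74% into the stretch of the path in which the bonds change, the electronic energy at B3LYP-D3(BJ)/def2-SVP in the gas phase stands at 3.5 kcal/mol above the complex of the two partners; S2-O6 is 1.80 Å long (bond order 0.83), H6-O9 is 1.56 Å long (0.23), O6-H6 is 1.06 Å long (0.63), O6-O4 is 2.17 Å long (0.15). The point at 74% of that stretch is not the path's end: its energy stands 48.9 kcal/mol above the minimum at the product end of the path. The whole step has a -45.4 kcal/mol reaction energy in electronic energy between the minima at the two ends of the path at B3LYP-D3(BJ)/def2-SVP in the gas phase. A basis as small as def2-SVP describes oxidised sulfur poorly. B3LYP-D3(BJ)/def2-SVP puts this step's reaction energy too high: on the same geometries ωB97M-V/def2-TZVP gives -54.2 kcal/mol.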